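`CC(O[C@H]1[C@@H]([C@]2([C@H](/C=C/C=C/CCC)C=C1)C([C:1](OC2=O)=[CH2:6])=O)OC(C)=O)=O.C1C[CH:2]CCC1`

The bonds to look at are C6-C2 and C6-C1 in `CC(O[C@H]1[C@@H]([C@]2([C@H](/C=C/C=C/CCC)C=C1)C([C:1](OC2=O)=[CH2:6])=O)OC(C)=O)=O.C1C[CH:2]CCC1>>C1[C@@H](OC(C)=O)[C@@H]([C@@]2([C@H](/C=C/C=C/CCC)C=1)C(O[C:1]([CH2:6][CH:2]1CCCCC1)C2=O)=O)OC(C)=O`. C6-C2 forms and nothing breaks outright; C6-C1 drops to a single bond. The step is an attack of a carbon radical at the methylene carbon of an alkene that bears a carbonyl group.

Now for what sits on the reacting atoms, reading it the way I would read any drawing before making the molecule. C2 is the carbon of the cyclohexyl radical with the unpaired electron, and it carries one hydrogen and two ring carbons. C6 is the methylene end of the alkene, with two hydrogens on it. Its neighbour C1 belongs to a five-membered ring and is bonded to the ring oxygen and to a ketone carbon. That ring shares a spiro carbon with a cyclohexene ring, which carries two acetate groups and a chain with two double bonds. In the product, the drawing puts the unpaired electron on C1.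

How close are C6 and C2 at the saddle, and how much has C6-C1 stretched there? The computation shows C6-C2 of length 2.49 Å at the saddle point, alongside a C6-C1 distance of 1.34 Å at the saddle point. For comparison, the alkene in the reactant shows C6-C1 at 1.32 Å at the reactant end. The product shows C6-C1 at 1.47 Å at the product end of the path and a C6-C2 distance of 1.54 Å at the product end of the path.

How high is the climb, and where does the step finish? On energies, barriers start from the two partners' complex, in gas-phase electronic energy. The source of both energies and geometries is OrbMol v2 (a neural network potential). The climb comes out as a 1.6 kcal/mol barrier. The step as a whole has a reaction energy of -37.5 kcal/mol, from start to end of the path. The barrier starts from one arrangement and conformer of the partners, and a lower one may exist. The potential aims to copy ωB97M-V with def2-TZVPD.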